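`O=C[C:5]([CH:7]=[CH2:8])=[CH2:6].Fc1ccc([CH:9]=[O:2])cc1>>O=C[C:5]1=[CH:7][CH2:8][O:2][C@@H:9](c2ccc(F)cc2)[CH2:6]1`

`Br[C:5]([CH:7]=[CH2:8])=[CH2:6].Fc1ccc([CH:9]=[O:2])cc1>>Fc1ccc([C@@H:9]2[CH2:6][C:5](Br)=[CH:7][CH2:8][O:2]2)cc1`

One class holds both reactions shown: taken from left to right as drawn, either one is a hetero-Diels-Alder reaction of a diene with a heterodienophile.

The formyl member and the bromo member differ in one group, the substituent on C5: a formyl group in the formyl member, a bromine atom in the bromo member. Two molecules stand on the left-hand side of each reaction. One is a diene with the carbon chain C6, C5, C7, C8, double bonds joining C6 to C5 and C7 to C8, and the changed group on C5. The other, common to both members, is an aromatic aldehyde in which C9 is doubly bonded to O2, with a fluorine atom on the ring para to C9. One molecule stands on the right-hand side: a ring of six atoms, running C5, C7, C8, O2, C9, C6 and back to C5.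

In both members, the right-hand side has two new bonds, C6-C9 and C8-O2. C6-C5 drops to a single bond, C7-C8 drops to a single bond and C9-O2 drops to a single bond; C5-C7 rises to a double bond. The changed group stands on C5 on each side, and C5 is itself an atom whose bonds change, as the shared atom of C6-C5 and C5-C7. C5 is next to C6, the carbon of the new bond C6-C9, and C7 lies between C5 and C8, the carbon of the new bond C8-O2.

Right-hand side less left-hand side, taken between the separate, relaxed molecules of the two sides: that is either member's reaction energy; reactants and products keep the structures optimised at B3LYP-D3(BJ)/def2-SVP, at whichever level their energy is computed; what is compared throughout is the electronic reaction energy in the gas phase; which member has the lower, that is the more negative, reaction energy is said only for differences above 1.0 kcal/mol.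

At B3LYP-D3(BJ)/def2-SVP, -25.8 kcal/mol is computed as the reaction energy of the formyl member, -23.2 kcal/mol as that of the bromo member; the two differ by 2.6 kcal/mol, with the formyl member the lower.

For the reaction energy at ωB97M-V/def2-TZVP the calculation returns -27.2 kcal/mol for the formyl member and -24.8 kcal/mol for the bromo member; the two differ by 2.4 kcal/mol, with the formyl member the lower.

Subtracting the formyl member's reaction energy from the bromo member's gives the energy of a formal exchange: the bromo member's reaction forwards, the formyl member's backwards.

On going from B3LYP-D3(BJ)/def2-SVP to ωB97M-V/def2-TZVP the reaction energy of the formyl member shifts by -1.4 kcal/mol, the one of the bromo member by -1.6 kcal/mol; with its sign, the difference is +2.6 kcal/mol before and +2.4 kcal/mol after the change, 0.2 kcal/mol apart.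

Within the class (1,499 counted pairs from 1,358 reactions), the median sizes are 1.3 kcal/mol for the shift of a reaction energy and 0.5 kcal/mol for the change of a difference; in eight pairs out of ten the change stays at 1.3 kcal/mol or less; a lower member can be named at B3LYP-D3(BJ)/def2-SVP in 1,075 pairs: at ωB97M-V/def2-TZVP the same member is lower in 960, the other in 2, and the call is too close in 113; the pairs counted for the class include this pair.

On a further pair from this class, estimate the difference at ωB97M-V/def2-TZVP by the one at B3LYP-D3(BJ)/def2-SVP; eight times out of ten the two lie within 1.3 kcal/mol; the ranking is kept in 960 of 1,075 ranked pairs; a difference changes by 0.5 kcal/mol in the median, a reaction energy on its own shifts by 1.3 kcal/mol: at least twice as much; the 1.3 kcal/mol reflects how the differences scatter, not how accurate either level is.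

In this pair the difference changes by 0.2 kcal/mol, within the rule's 1.3 kcal/mol; and the formyl member keeps the lower reaction energy from B3LYP-D3(BJ)/def2-SVP to ωB97M-V/def2-TZVP.

How often such an estimate holds was counted on some computed cases of the class; for further cases it may hold less often.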